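`O=[N+]([O-])c1cccc([N:6]=[N+:9]=[N-:5])c1.C[C:8]#[C:1]c1ccoc1`

The question is what happens to the barrier and to the transition state when one aryl group on an azide is exchanged for another in its ring closure with an alkyne.

The single change is the group on N6: 3-nitrophenyl in `[N-]=[N+]=Nc1cccc([N+](=O)[O-])c1` and 4-chlorophenyl in `[N-]=[N+]=Nc1ccc(Cl)cc1`. The partner in both reactions is the alkyne `C[C:8]#[C:1]c1ccoc1`, with the furan ring on C1 and the methyl group on C8. The reaction, drawn for the 3-nitrophenyl member, is `O=[N+]([O-])c1cccc([N:6]=[N+:9]=[N-:5])c1.C[C:8]#[C:1]c1ccoc1>>C[c:8]1[n:5][n:9][n:6](-c2cccc([N+](=O)[O-])c2)[c:1]1-c1ccoc1`. Two bonds form, N6-C1 and N5-C8. The new ring of the product runs through N6, N9, N5, C8 and C1, five atoms in all. The varied group therefore stands directly on an atom that gains a bond, and the other new bond lies at the opposite end of the azide.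

Two matters are open. Does the barrier change, and in which direction? Do the two transition states differ in how the bonds have progressed?

For the energies, the level is ωB97M-V/def2-TZVP//B3LYP-D3(BJ)/def2-SVP in the gas phase, the energies are given in electronic energy and a barrier is counted from the separated molecules, unless something else is named. In the calculation, from the 4-chlorophenyl member to the 3-nitrophenyl member the barrier in electronic energy above the separated molecules at ωB97M-V/def2-TZVP//B3LYP-D3(BJ)/def2-SVP in the gas phase goes down by 1.4 kcal/mol, from 19.8 kcal/mol to 18.4 kcal/mol.

Now the transition state of each member. Charges are IAO charges and bond orders are Wiberg bond orders in the IAO basis, at B3LYP-D3(BJ)/def2-SVP. As for its place on the path, the transition state is early in both members. The group stands on N6. The bond to ask about next is N6-C1: how far has it come in each member, and what charge sits on N6? Then N5-C8, at the other end of the azide: how far has it come, and what charges sit on N5 and on the two alkyne carbons, C1 and C8? The two members are about the same in the share of its change in bond order that N6-C1 has made, the share of its change in bond order that N5-C8 has made, the charge on N6, the charge on N5, the charge on C1 and the charge on C8, all at the transition state.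

Where does the step end for each member? In the calculation, the reaction energy in electronic energy between the separate, relaxed molecules of the two sides at ωB97M-V/def2-TZVP//B3LYP-D3(BJ)/def2-SVP in the gas phase for the 4-chlorophenyl member, -70.2 kcal/mol, and that for the 3-nitrophenyl member, -70.4 kcal/mol, are about the same.

How do the two barriers stand at the level used for the geometries? There, the barrier in electronic energy above the separated molecules at B3LYP-D3(BJ)/def2-SVP in the gas phase for the 3-nitrophenyl member, 11.8 kcal/mol, is lower than that for the 4-chlorophenyl member, 13.8 kcal/mol.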